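The structures as drawn are `c1(cc(Br)cc(Br)c1O[c:1]1[cH:5]c(Nc2ccc(C#N)cc2)n[nH]c1=O)Br.[CH3:8]>>C1(=NNC(=O)[C:1]([C@@H:5]1[CH3:8])Oc1c(Br)cc(cc1Br)Br)Nc1ccc(C#N)cc1`. In the substrate the ring carbon C5 carries one hydrogen and stands between C1, which bears the tribromophenoxy group, and the ring carbon bearing the cyanophenylamino group. The other ring neighbour of C1 is the carbonyl carbon. The ring has six members, two of them adjacent nitrogens.

In kind, the step is an addition of a small carbon radical to a carbon of a six-membered aromatic ring. One new bond is drawn, C5-C8, joining the methyl carbon to the ring, and nothing is drawn as breaking. C5-C1, part of the aromatic ring in the substrate, falls to a single bond in the product, where C1 is drawn with three bonds and C5 carries both hydrogen and methyl.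

How long is the forming bond at the transition state, and what does the ring bond measure across the three structures? The forming bond shows C5-C8 measuring 2.29 Å in the transition state and C5-C8 measuring 1.54 Å at the product end. For the ring bond, the computation gives C5-C1 of length 1.34 Å at the path's start, C5-C1 measuring 1.37 Å in the transition state and C5-C1 measuring 1.48 Å at the end of the path.

How high is the barrier to this addition, and what energy separates the two sides? For these energies, the scale is gas-phase electronic energy, from the separate molecules. Both energies and geometries were produced by a neural network potential named OrbMol v2. The climb comes out as a barrier of 3.6 kcal/mol. The two sides of the step are separated by a reaction energy of -29.6 kcal/mol between the separated, relaxed molecules of both sides. A single initial conformer underlies the barrier. The potential stands in for ωB97M-V with def2-TZVPD. The energy of the separated reactants was raised by four tenths of a kcal/mol, a shift fitted to DFT on like steps.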